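On seeing `O=C(c1cc[c:6]([N+:4]#[C-:3])cc1)C(F)(F)F>>O=C(c1cc[c:6]([C:3]#[N:4])cc1)C(F)(F)F`, the forecaster pictured C6 bridging N4 and C3 at once. The step drawn here, read from left to right, is a rearrangement of an isocyanide to a nitrile. To the left of the arrow, the ring carbon C6 holds N4, and N4 holds C3 at the end of the chain. To the right, C6 holds C3, and C3 holds N4. C6-N4 breaks, C6-C3 forms, and N4 and C3 stay bonded to each other on both sides. The ketone with its trifluoromethyl group stands on the ring carbon across from C6, and its bonds stay as drawn.

What has to be known first is the price of that bridge. The forecaster reasoned that a strong carbon-nitrogen bond would have to break with little compensation until the new bond to C3 had formed. The bridged shape should also cost the cyanide unit its linearity. An aryl group should shift somewhat more easily than an alkyl group would, because the ring could spread partial positive charge from C6. The trifluoroacetyl group was thought to work against that spreading and should push the barrier up by a small amount. The forecaster concluded that the cost of the bridged geometry would remain the main term in the barrier.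

What should the saddle point look like? The forecaster expected C6-N4 to be stretched and C6-C3 to be the longer of the two partial bonds. It reasoned that the two would still be of comparable length and that the cyanide unit would be in mid-rotation. The forecaster concluded that the transition state would be central.

Each of these claims needs a number, and each number needs a stated convention: the level is ωB97X-D/def2-TZVP//B3LYP-D3(BJ)/def2-SVP in the gas phase and the energies are given in free energy (harmonic, 1 atm), unless something else is named; a barrier is counted from the minimum at the reactant end of the path. What separates the two ends of the path? The calculation gives a -19.1 kcal/mol reaction energy in free energy (harmonic, 1 atm) between the minima at the two ends of the path at ωB97X-D/def2-TZVP//B3LYP-D3(BJ)/def2-SVP in the gas phase. Is there a stop along the way? The path has a single stage.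

Next, how high is the climb, and can the gas phase be trusted for it? Going from the gas phase to the SMD (solvation model based on density) continuum model of acetonitrile at B3LYP-D3(BJ)/def2-SVP, in electronic energy, moves the barrier, counted from the reactant at its lowest located minimum, by 0.2 kcal/mol, which counts as about the same. The same question goes to a second medium: going from the gas phase to the SMD (solvation model based on density) continuum model of toluene at B3LYP-D3(BJ)/def2-SVP, in electronic energy, moves the barrier, counted from the reactant at its lowest located minimum, by 0.2 kcal/mol, which counts as about the same. Does the climb depend on the choice of functional and basis set? With the saddle point and the minima on both sides kept as optimised at B3LYP-D3(BJ)/def2-SVP, the barrier in free energy (harmonic, 1 atm) above the minimum at the reactant end of the path in the gas phase comes to 41.2 kcal/mol at B3LYP-D3(BJ)/def2-SVP, 37.9 kcal/mol at B3LYP/6-31G(d), 38.5 kcal/mol at B3LYP-D3(BJ)/def2-TZVP, 37.2 kcal/mol at M06-2X/6-31G(d) and 37.9 kcal/mol at ωB97X-D/def2-TZVP. The blind forecast of 36.0 kcal/mol for the barrier in free energy (harmonic, 1 atm) above the minimum at the reactant end of the path at ωB97X-D/def2-TZVP//B3LYP-D3(BJ)/def2-SVP in the gas phase was 1.9 kcal/mol too low, which counts as a hit.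

Now the geometry, beginning with the bond that forms. The optimised structures have a C6-C3 distance of 1.44 Å at the product end of the path and a C6-C3 distance of 1.65 Å at the transition state. The forecast of 1.85 Å for C6-C3 was 0.20 Å too long.

And what of the bond that breaks? The path starts from a C6-N4 distance of 1.38 Å at the reactant end of the path and comes to a C6-N4 distance of 1.76 Å at the transition state. The forecast of 1.75 Å for C6-N4 was 0.01 Å too short, which counts as a hit.

Lengths alone leave open how far each bond has changed, and a second measure needs its own definition: the bond orders are of Wiberg's kind, in the IAO basis and the charges are IAO charges, at B3LYP-D3(BJ)/def2-SVP. The saddle point carries a C6-C3 bond order of 0.67 at the transition state and a C6-N4 bond order of 0.47. As a share of the whole change, C6-C3 has made 60% of its change in bond order, and C6-N4 has made 57% of its change in bond order. On average the two forming and breaking bonds stand at 59% of their change in bond order, with a synchronicity of 0.97 at the transition state. The blind forecast that the transition state would be central holds: this is a central transition state.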